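Start with the groups on the reacting carbons in `CNC(=O)/[CH:5]=[CH:3]/[CH:4]=[CH:8]/COC[CH:7]=[CH2:9]>>CNC(=O)[C@H:5]1[CH2:9][C@H:7]2COC[C@H:8]2[CH:4]=[CH:3]1`. C5 carries an amide group whose nitrogen bears a methyl group. C8 carries the tether: a methylene, an ether oxygen and a second methylene lead from C8 to C7. C7 is double-bonded to C9, a methylene end. Between C5 and C8 runs a four-carbon stretch with C3-C5 and C8-C4 drawn double and C4-C3 drawn single, so the amide stands on one end of that stretch and the tether on the other.

Two bonds form, C8-C7 and C5-C9. C3-C5, C8-C4 and C7-C9 each drop to a single bond, and C4-C3 rises to a double bond. The product has a five-membered ring holding the oxygen, fused at C8-C7 to a six-membered carbon ring.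

As drawn, from left to right, this step is an intramolecular Diels-Alder reaction.

The saddle point and the minima on both sides were optimised at B3LYP-D3(BJ)/def2-SVP in the gas phase. The optimised saddle point is cis at the ring fusion and s-cis at the carbonyl group on C5. How high is the barrier for this step, and what reaction energy goes with it? How much do those numbers differ at other levels, on those geometries?

Unless something else is named, an energy here is an electronic energy at B3LYP-D3(BJ)/def2-SVP in the gas phase and a barrier is counted from the reactant at its lowest located minimum. At the geometry's own level, the calculation has a 21.4 kcal/mol barrier in electronic energy above the reactant at its lowest located minimum at B3LYP-D3(BJ)/def2-SVP in the gas phase. For the whole step it has a reaction energy that comes to -33.1 kcal/mol in electronic energy between the reactant and the product, each at its lowest located minimum at B3LYP-D3(BJ)/def2-SVP in the gas phase.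

Now the single points, beginning with the one that leaves the dispersion term out. This single point shows a 28.4 kcal/mol barrier in electronic energy above the reactant at its lowest located minimum at B3LYP/def2-SVP//B3LYP-D3(BJ)/def2-SVP in the gas phase. The step as a whole then has a reaction energy that comes to -25.1 kcal/mol in electronic energy between the reactant and the product, each at its lowest located minimum at B3LYP/def2-SVP//B3LYP-D3(BJ)/def2-SVP in the gas phase. What does the dispersion term itself do to the barrier? At B3LYP-D3(BJ)/def2-SVP, in electronic energy, the D3(BJ) dispersion term lowers the barrier, counted from the reactant at its lowest located minimum, by 7.0 kcal/mol.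

The second single point keeps the dispersion term and uses another basis set. Here the step has a 20.3 kcal/mol barrier in electronic energy above the reactant at its lowest located minimum at B3LYP-D3(BJ)/6-31G(d)//B3LYP-D3(BJ)/def2-SVP in the gas phase. From reactant to product this single point shows a reaction energy that comes to -33.9 kcal/mol in electronic energy between the reactant and the product, each at its lowest located minimum at B3LYP-D3(BJ)/6-31G(d)//B3LYP-D3(BJ)/def2-SVP in the gas phase. Going from B3LYP-D3(BJ)/def2-SVP to B3LYP-D3(BJ)/6-31G(d)//B3LYP-D3(BJ)/def2-SVP, in electronic energy in the gas phase, lowers the barrier, counted from the reactant at its lowest located minimum, by 1.1 kcal/mol.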